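The question is which way round the azomethine ylide `C/[N+:9]([CH2-:2])=[CH:5]\[C:1](C)=O` adds to the alkyne `CC(C)[C:6]#[CH:3]`, and how the two orientations compare at their transition states.

Start with the groups on the reacting atoms. In the ylide, C5 carries one hydrogen and the acetyl group, whose carbonyl carbon is C1, and C5 is drawn double-bonded to N9. N9 also carries a methyl group and the bare methylene end C2. As drawn, the positive charge stands on N9 and the negative charge on C2. In the alkyne, C3 is the terminal carbon with its hydrogen, and C6 carries the isopropyl group.

Two new carbon-carbon bonds form on either path, and the two paths differ in how the ends are paired. The substituted carbon at unsubstituted carbon path is drawn as `C/[N+:9]([CH2-:2])=[CH:5]\[C:1](C)=O.CC(C)[C:6]#[CH:3]>>CC(C)[C:6]1=[CH:3][C@@H:5]([C:1](C)=O)[N:9](C)[CH2:2]1`. Here C5-C3 forms and C2-C6 forms, giving `C[C:1](=O)[C@@H:5]1[CH:3]=[C:6](C(C)C)[CH2:2][N:9]1C`, in which C3 stands between the carbons that bear the acetyl and isopropyl groups. The substituted carbon at substituted carbon path is drawn as `CC(=O)/[CH:5]=[N+:9](\C)[CH2-:2].CC(C)[C:6]#[CH:3]>>CC(=O)[C@H:5]1[N:9](C)[CH2:2][CH:3]=[C:6]1C(C)C`. Here C5-C6 forms and C2-C3 forms, giving `CC(=O)[C@@H]1C(C(C)C)=CCN1C`, in which those two carbons are directly bonded. Either product holds a five-membered ring with one nitrogen, the triple bond of the alkyne is drawn as a ring double bond, and the C5-N9 double bond of the ylide drops to a single bond.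

From the structures alone, a forecaster reasoned as follows. The forecaster reasoned that the pairing of C5 with C6 would place the carbon with the acetyl group and the carbon with the isopropyl group on one forming bond. It reasoned that the pairing of C5 with C3 would bond no two substituted atoms to each other. It thought, probably mistakenly, that the acetyl group would concentrate the filled orbital of the ylide at C2 and its empty orbital at C5; in such an ylide the reverse is more likely. The forecaster expected C3 to be the better donor site and C6 the better acceptor site. It reasoned that large should match large and that C2 would pair with C6 and C5 with C3. The forecaster expected that the substituted carbon at unsubstituted carbon path would have the lower barrier.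

Unless something else is named, barriers are counted from the separated molecules and given in electronic energy, in the gas phase, at ωB97M-V/def2-TZVP//B3LYP-D3(BJ)/def2-SVP. Concerning the two barriers, the blind forecast that the substituted carbon at unsubstituted carbon path would have the lower barrier does not hold: the barrier in electronic energy above the separated molecules at ωB97M-V/def2-TZVP//B3LYP-D3(BJ)/def2-SVP in the gas phase on the substituted carbon at unsubstituted carbon path, 5.7 kcal/mol, and that on the substituted carbon at substituted carbon path, 5.0 kcal/mol, are about the same. In the calculation, the barrier in electronic energy above the separated molecules at ωB97M-V/def2-TZVP//B3LYP-D3(BJ)/def2-SVP in the gas phase of the substituted carbon at substituted carbon path and that of the substituted carbon at unsubstituted carbon path lie 0.7 kcal/mol apart, which counts as about the same. The substituted carbon at substituted carbon path and the substituted carbon at unsubstituted carbon path lie too close to name a winner.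

The next thing to examine is the geometry, and in both transition states the carbonyl of the acetyl group is s-cis to the reacting C5-N9 double bond. On the path that pairs C5 with C3, C5-C3 at the transition state of the substituted carbon at unsubstituted carbon path, 2.47 Å, is longer than C2-C6, 2.30 Å. On the path that pairs C5 with C6, C2-C3 at the transition state of the substituted carbon at substituted carbon path, 2.24 Å, is shorter than C5-C6, 2.59 Å.

The same two structures can also be read through their bonding. The bond orders are of Wiberg's kind, in the IAO basis, at B3LYP-D3(BJ)/def2-SVP. In these terms, C5-C3 has covered 22% of the way to its product bond order at the transition state of the substituted carbon at unsubstituted carbon path, and C2-C6 has covered 27% of the way to its product bond order. On the other path, C5-C6 has covered 20% of the way to its product bond order at the transition state of the substituted carbon at substituted carbon path, and C2-C3 has covered 30% of the way to its product bond order. The transition state is early in both paths.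

A second pair of barriers comes with the optimised geometries: the barrier in electronic energy above the separated molecules at B3LYP-D3(BJ)/def2-SVP in the gas phase on the substituted carbon at substituted carbon path, 1.2 kcal/mol, is lower than that on the substituted carbon at unsubstituted carbon path, 2.9 kcal/mol. For the products, the reaction energy in electronic energy between the separate, relaxed molecules of the two sides at ωB97M-V/def2-TZVP//B3LYP-D3(BJ)/def2-SVP in the gas phase on the substituted carbon at substituted carbon path, -75.8 kcal/mol, is lower than that on the substituted carbon at unsubstituted carbon path, -74.7 kcal/mol.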